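The forecaster could see the drawn structures, the bonds that change and what was being asked. It could see no energy, no length and no bond order from the calculation. The step as drawn is `c1(OC)cc2c(coc2cc1C)[CH:2]=[O:7].[OH:5][C:6]([C@@H]1CCC[N:9]1[C:10]1CCCC[CH:11]=1)=O>>c12cc(OC)c(C)cc1occ2[C@H:2]([C@H:11]1/[C:10](=[N+:9]2/[C@@H](CCC2)[C:6](=O)[O-:5])CCCC1)[OH:7]`.

As drawn, the step is an addition of a proline enamine to an aldehyde.

On the left stand the substrate, an aldehyde with C2 as its carbonyl carbon and O7 as its oxygen, and the cyclohexanone proline enamine. In the enamine, N9 is bonded to C10 of the double bond C10-C11, and the carboxylic acid group holds H5 on O5. Between the two sides of the drawing, C2-C11 forms, O7-H5 forms and H5-O5 breaks. C2-O7 falls to a single bond, C10-C11 drops to a single bond, and N9-C10 turns into a double bond. The product carries a formal positive charge on N9 and a formal negative charge on O5, and O7 and H5 make up a hydroxyl group on C2.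

The forecaster reasoned that the acid would hand its proton to O7 during the attack, and that no bare alkoxide would need to build up. It reasoned that this should keep the barrier in check. The forecaster also reasoned that the ring bearing the methoxy group would donate density into the carbonyl, so the aldehyde should be a weaker electrophile than a simple aliphatic one. The loss of that conjugation on attack and the charge separation in the gas phase were both expected to raise the barrier. From this balance the forecaster inferred a single figure for the barrier. The forecaster pictured the new C2-C11 bond at the transition state as advanced yet clearly longer than a normal single bond. The forecaster reasoned that growing negative charge on O7 would make that atom far more basic than O5, and it expected H5 to sit past the midpoint, closer to O7.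

OrbMol v2 (a neural network potential) gave the energies and structures.

Gas-phase electronic energy is meant, measured from the two partners' complex.

For the step as drawn, the calculation arrives at a barrier of 13.6 kcal/mol. The blind guess of 14.0 kcal/mol for the barrier lay 0.4 kcal/mol too high. The step comes with a -4.2 kcal/mol reaction energy, from one end of the path to the other. The barrier is counted from a single conformer and arrangement of the partners, and a lower one is not ruled out.

The geometry comes next. The bond orders are Wiberg values, by GFN2-xTB. The product has C2-C11 at 1.57 Å at the path's product end, and the optimised saddle point shows C2-C11 at 1.95 Å in the transition structure. The forecast of 1.98 Å for C2-C11 came out 0.03 Å too long.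

Around the enamine carbons, the saddle point shows a bond order of 0.45 for C2-C11, a bond order of 1.29 for C10-C11 and a bond order of 1.38 for N9-C10. At the same saddle point, the two bonds to the oxygens O7 and O5 show a bond order of 1.38 for C2-O7 and a bond order of 1.27 for O5-C6.

The proton remains. In the reactant, the acid group has H5-O5 at 0.98 Å at the reactant end, and in the product, the hydroxyl group has an O7-H5 length of 0.98 Å at the product end. At the transition state, H5 shows a bond order of 0.59 for H5-O5 at the transition state and a bond order of 0.24 for O7-H5. The same structure has H5-O5 at 1.08 Å at the transition state and an O7-H5 distance of 1.39 Å at the saddle. The guess that H5 would sit past the midpoint, closer to O7, did not hold. The forecast of 1.20 Å for O7-H5 was 0.19 Å too short. The potential was trained to match ωB97M-V in def2-TZVPD. To agree with DFT on steps of this kind, the energy of the saddle point was lowered by three tenths of a kcal/mol. Electronic energies contain no zero-point energy, and a hydrogen moves in this step.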